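`[CH2:8]=[N+:4]=[N-:2].CN(C)C(=O)[C:9]1=[CH:3]CCC1`

A ring of five atoms, C8, N4, N2, C9 and C3, carries the bond changes in `[CH2:8]=[N+:4]=[N-:2].CN(C)C(=O)[C:9]1=[CH:3]CCC1>>CN(C)C(=O)[C@:9]12CCC[C@H:3]1[CH2:8][N:4]=[N:2]2`. The step drawn here, read from left to right, is a 1,3-dipolar cycloaddition of a diazo compound to an alkene. In the diazo compound, the methylene carbon C8 stands at one end of the chain of three atoms, with N4 in the middle and the terminal nitrogen N2 at the other end. The alkene is part of a five-membered carbocycle: its double bond joins C3, which bears a hydrogen, to C9, which bears the dimethylamide group. As drawn, two bonds form, C8-C3 and N2-C9. C8-N4 drops to a single bond, and C3-C9 drops to a single bond. The product holds two five-membered rings that share a bond. At the transition state the carbonyl group is s-cis, its oxygen on the same side of its bond to C9 as the double bond C3-C9.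

How high is the saddle point on the way to that product? Which kind of energy is meant by its height, and from which zero is it counted? A convention comes first: here the level is ωB97M-V/def2-TZVP//B3LYP-D3(BJ)/def2-SVP in the gas phase, energies are told in electronic energy and a barrier is measured from the separated molecules, save where something else is named. On that footing the saddle point lies at a 13.9 kcal/mol barrier above the separated molecules, in electronic energy at ωB97M-V/def2-TZVP//B3LYP-D3(BJ)/def2-SVP in the gas phase. Vibration enters the count next, with a 15.9 kcal/mol barrier above the separated molecules, in electronic energy with zero-point energy at ωB97M-V/def2-TZVP//B3LYP-D3(BJ)/def2-SVP in the gas phase. The following entry on the ladder is a 15.0 kcal/mol barrier above the separated molecules, in enthalpy at ωB97M-V/def2-TZVP//B3LYP-D3(BJ)/def2-SVP in the gas phase. Free energy opens with a 27.3 kcal/mol barrier above the separated molecules, in free energy (harmonic, 1 atm) at ωB97M-V/def2-TZVP//B3LYP-D3(BJ)/def2-SVP in the gas phase. A separate treatment of the low modes yields a 27.9 kcal/mol barrier above the separated molecules, in free energy (low modes after Grimme, 1 atm) at ωB97M-V/def2-TZVP//B3LYP-D3(BJ)/def2-SVP in the gas phase. The standard state of a free energy for dissolved molecules names the fixed concentration to which every species is referred, in place of a fixed pressure. With that choice the two free energies become a 25.4 kcal/mol barrier above the separated molecules, in free energy (harmonic, 1 M) at ωB97M-V/def2-TZVP//B3LYP-D3(BJ)/def2-SVP in the gas phase and a 26.0 kcal/mol barrier above the separated molecules, in free energy (low modes after Grimme, 1 M) at ωB97M-V/def2-TZVP//B3LYP-D3(BJ)/def2-SVP in the gas phase.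

All of these count from the separated molecules. A second zero for the same saddle point gives an 18.5 kcal/mol barrier above the complex of the two partners, in electronic energy at ωB97M-V/def2-TZVP//B3LYP-D3(BJ)/def2-SVP in the gas phase. Its free-energy counterpart is a 21.0 kcal/mol barrier above the complex of the two partners, in free energy (low modes after Grimme, 1 M) at ωB97M-V/def2-TZVP//B3LYP-D3(BJ)/def2-SVP in the gas phase. How far apart do the two zeros lie in the calculation that supplied the geometries? Counted from the complex of the two partners the barrier in electronic energy at B3LYP-D3(BJ)/def2-SVP in the gas phase is 6.7 kcal/mol higher than counted from the separated molecules. One caution: in a basis of this size each partner borrows the other's basis functions once the two are close, which lowers the complex and the transition state by a few kcal/mol against the separated molecules (basis-set superposition).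

Where does the step lead? The path ends with a -36.2 kcal/mol reaction energy between the minima at the two ends of the path, in electronic energy at ωB97M-V/def2-TZVP//B3LYP-D3(BJ)/def2-SVP in the gas phase. The geometry calculation returns a -29.6 kcal/mol reaction energy between the minima at the two ends of the path, in electronic energy at B3LYP-D3(BJ)/def2-SVP in the gas phase.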